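Look at the step: `C[CH2:7][C:3](C)(C[NH2:6])[CH:9]=[O:8]>>C[CH2:7][CH:9]([OH:8])[C:3]1(C)C[NH:6]1`.

The forecaster thought of one concerted rearrangement.

What do the drawn structures say? In the reactant C3 is a quaternary carbon. It carries a methyl group, the ethyl group through C7, the methylene that bears N6, and the aldehyde carbon C9. In the product C9 is joined to C7 and to the hydroxyl oxygen O8, while C3, that methylene and N6 close a three-membered ring. The methyl group stays on C3. Three bonds form: C9-C7, C3-N6 and O8-H6. Two bonds break: C3-C7 and N6-H6. C9-O8 drops to a single bond. The ethyl group thus changes carbon, and H6 changes heteroatom.

What would such a step cost? The forecaster argued that the nucleophile would be a neutral amine. It reasoned that the carbon under attack would be a fully substituted centre. It judged that none of the groups present would offer real assistance. The forecaster pictured a geometry with C7 bridging C3 and C9. It reasoned that the carbonyl carbon would accept the ethyl group only as the proton arrived at O8. The forecaster argued that the bond-making events could not all be advanced at the same instant. It inferred that the migrating carbon would need a pentacoordinate-like arrangement. The forecaster concluded that all of this would make the step costly.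

How would the atoms stand at the transition state? The forecaster expected C3-C7 to be stretched with the ethyl group roughly midway between the two carbons. It expected the proton to be close to O8 and short of complete transfer. The forecaster reasoned that the alkyl shift would be in mid-course, while the new ring and the alcohol would form late. It concluded that the transition state should be central overall.

How far has C7 gone from C3? The optimised structures have a C3-C7 distance of 1.55 Å at the reactant end of the path and a C3-C7 distance of 2.40 Å at the transition state. The forecast of 2.05 Å for C3-C7 is 0.35 Å shorter than the calculated value.

And the proton on its way to O8? For this contact the calculation has an O8-H6 distance of 0.98 Å at the product end of the path and an O8-H6 distance of 1.75 Å at the transition state. The forecast of 1.30 Å for O8-H6 is 0.45 Å shorter than the calculated value.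

What of the remaining bonds? At the transition state the reacting atoms form a ring of six atoms: C3, C7, C9, O8, H6 and N6. On the bond that the proton leaves stand an N6-H6 distance of 1.02 Å at the reactant end of the path and an N6-H6 distance of 1.06 Å at the transition state. The new carbon-carbon bond has a C9-C7 distance of 1.61 Å and a C9-C7 distance of 1.53 Å at the product end of the path. The ring closure has a C3-N6 distance of 2.14 Å at the transition state and a C3-N6 distance of 1.47 Å at the product end of the path.

How much of each change has happened at the saddle point? By bond order is meant the Wiberg bond order in the IAO basis, by charge the IAO charge, at B3LYP-D3(BJ)/def2-SVP. The two new bonds to carbon show C9-C7 with a bond order of 0.83 at the transition state and C3-N6 with a bond order of 0.34. The bonds that break show C3-C7 with a bond order of 0.10 and N6-H6 with a bond order of 0.78. Next comes O8-H6 with a bond order of 0.12, beside C9-O8 with a bond order of 1.22. On the scale from reactant to product, C9-C7 has covered 83% of the way to its product bond order, and C3-C7 has covered 90% of the way to its product bond order. The alkyl shift is thus further along than the forecaster's guess of mid-course. C3-N6 has covered 33% of the way to its product bond order, while O8-H6 has covered 14% of the way to its product bond order. N6-H6 has covered 16% of the way to its product bond order. The guess that C9 would accept the ethyl group only as the proton arrived at O8 does not hold: the ethyl group runs ahead of the proton. The several forming and breaking bonds have made 47% of their change in bond order on average. The blind forecast that the transition state would be central holds: the transition state is central.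

Where does the charge sit along the way? The oxygen of the carbonyl group has -0.38 e on O8 at the reactant end of the path and -0.69 e on O8 at the transition state. Its carbon partner has 0.27 e on C9 at the reactant end of the path and 0.14 e on C9 at the transition state. The carbon that the ethyl group leaves has -0.02 e on C3 at the reactant end of the path and 0.16 e on C3 at the transition state. The nitrogen has -0.55 e on N6 at the reactant end of the path and -0.45 e on N6 at the transition state.

That leaves the energy of the step. Energies are given in electronic energy at ωB97M-V/def2-TZVP//B3LYP-D3(BJ)/def2-SVP in the gas phase, unless something else is named, and a barrier is counted from the minimum at the reactant end of the path. Between reactant and product the calculation arrives at a reaction energy in electronic energy between the minima at the two ends of the path at ωB97M-V/def2-TZVP//B3LYP-D3(BJ)/def2-SVP in the gas phase that comes to 13.6 kcal/mol.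

How high is the pass itself? The climb comes out as a 68.6 kcal/mol barrier in electronic energy above the minimum at the reactant end of the path at ωB97M-V/def2-TZVP//B3LYP-D3(BJ)/def2-SVP in the gas phase. The blind forecast of 68.0 kcal/mol for the barrier in electronic energy above the minimum at the reactant end of the path at ωB97M-V/def2-TZVP//B3LYP-D3(BJ)/def2-SVP in the gas phase lies 0.6 kcal/mol under the calculated value and counts as a hit.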